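The forecaster saw the two structures, the bonds that change, the level and the medium, and saw no number from the calculation: no energy, no length, no bond order, no charge. The step on the page is `c1ccc(S[C:1]([CH:6]=[CH2:7])=[CH2:3])cc1.CC(=O)[C:2]#[CH:8]>>CC(=O)[C:2]1=[CH:8][CH2:3][C:1](Sc2ccccc2)=[CH:6][CH2:7]1`. The step drawn here, read from left to right, is a Diels-Alder reaction with an alkyne as the dienophile. Turning an acyl group about its bond to the alkyne carbon can give more than one saddle point, and only one of them is given here, so its barrier is not shown to be the lowest; in a check of twelve reactions of ester and ketone alkynes (b3lyp-d3bj with def2-svp, three starts each, one group turned) two or three were found, the next about as high as the lowest on ten. By the labels, partner A is `[CH2:7]=[CH:6][C:1](=[CH2:3])Sc1ccccc1`, which bears C1, C3, C6 and C7, and partner B is `[CH:8]#[C:2]C(C)=O`, which bears C2 and C8.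

In partner A, C1 carries the phenylthio group and is double-bonded to C3 and single-bonded to C6, and C6 is double-bonded to C7. In partner B, C2 carries the acetyl group and is triple-bonded to C8. Two bonds form, C3-C8 and C7-C2, so a six-membered ring closes through C3, C1, C6, C7, C2 and C8. C1-C3 and C7-C6 drop to single bonds, C6-C1 rises to a double bond, and the triple bond C2-C8 is left as a double bond in the product.

The forecaster reasoned that the phenylthio group on C1 would donate electrons and polarise density toward the ends of the chain, most strongly toward C3. It reasoned that the acetyl group on C2 would withdraw electrons and make C8 the more electrophilic alkyne carbon. The forecaster judged the pairing of C3 with C8 and of C7 with C2 to be the matched one. It expected an uneven saddle point, with C3-C8 the strongly forming bond and C7-C2 the lagging one, considerably longer. The forecaster reasoned that an alkyne would pay for in-plane bending at the saddle point. It expected the match between the partners to offset that cost and guessed a barrier from the two effects. The forecaster argued that forming two sigma bonds from two pi bonds should release energy, so the saddle point should lie early rather than central.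

For the energies that come next, the setting, unless another is named: electronic energy, ωB97M-V/def2-TZVP//B3LYP-D3(BJ)/def2-SVP, the gas phase, with a barrier measured from the separated molecules. Among the frontier orbitals, the gap from the HOMO of partner A to the LUMO of partner B at B3LYP-D3(BJ)/def2-SVP, 4.1 eV, is smaller than the gap from the HOMO of partner B to the LUMO of partner A at B3LYP-D3(BJ)/def2-SVP, 6.2 eV. Across the whole step the calculation has a reaction energy of -68.8 kcal/mol at ωB97M-V/def2-TZVP//B3LYP-D3(BJ)/def2-SVP in the gas phase, in electronic energy, between the separate, relaxed molecules of the two sides. The climb can be split into the cost of bending each partner and the interaction between them: the 12.8 kcal/mol of electronic energy to distort partner A, the 11.5 kcal/mol of electronic energy to distort partner B and the electronic interaction energy of -17.1 kcal/mol between them add up to the barrier of 7.2 kcal/mol in electronic energy above the separated molecules at B3LYP-D3(BJ)/def2-SVP in the gas phase. For the step as drawn, the calculation gives a 16.2 kcal/mol barrier at ωB97M-V/def2-TZVP//B3LYP-D3(BJ)/def2-SVP in the gas phase, in electronic energy, above the separated molecules; the blind forecast of 18.0 kcal/mol for the barrier in electronic energy above the separated molecules at ωB97M-V/def2-TZVP//B3LYP-D3(BJ)/def2-SVP in the gas phase lies 1.8 kcal/mol over the calculated value and counts as a hit.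

The optimised saddle point has C3-C8 measuring 2.03 Å at the transition state; the forecast of 2.12 Å for C3-C8 is 0.09 Å longer than the calculated value and counts as a hit. The remaining new bond appears as C7-C2 measuring 2.72 Å. The forecast of 2.52 Å for C7-C2 is 0.20 Å shorter than the calculated value. For scale, the path ends with C3-C8 measuring 1.49 Å at the product end of the path and C7-C2 measuring 1.51 Å.

The charges are IAO charges and the bond orders are of Wiberg's kind, in the IAO basis, at B3LYP-D3(BJ)/def2-SVP. The two new bonds carry a bond order of 0.43 for C3-C8 at the transition state and a bond order of 0.14 for C7-C2. Among the bonds present from the start, the same structure has a bond order of 1.24 for C6-C1, a bond order of 1.70 for C7-C6 and a bond order of 1.43 for C1-C3. The alkyne unit shows a bond order of 2.42 for C2-C8. Between the partners, partner A has given up 0.17 e of charge at the transition state, and partner B has taken up 0.17 e of charge at the transition state. Along the path the bonds change in one stage. Along the path C7-C2 lags behind C3-C8. In numbers, C3-C8 stands at 41% of its change in bond order at the transition state, and C7-C2 stands at 13% of its change in bond order. On average the two forming bonds stand at 27% of their change in bond order. The blind forecast that the transition state would be early holds: the saddle point is early.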